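Bonds to make and break in `Brc1ccc(C[C:3]#[CH:7])cc1.C[B:2](Cl)[Cl:1]>>C[B:2](Cl)/[CH:7]=[C:3](/Cc1ccc(Br)cc1)[Cl:1]`: C7-B2 forms, C3-Cl1 forms, B2-Cl1 breaks. Two new bonds, one lost, and Cl1 is the atom that changes partner: it starts on boron and ends on carbon. As drawn, from left to right, this step is a haloboration of an alkyne, boron and the halogen adding to one side over four centres.

Now the partners, one at a time. The alkyne `[CH:7]#[C:3]Cc1ccc(Br)cc1` has its triple bond between C3 and C7. C7 is the terminal carbon and carries one hydrogen, which stays on C7 in the product. C3 is the internal carbon, and its other neighbour is a methylene group. That methylene joins the alkyne to a benzene ring. The ring has six carbons and carries a bromine para to the methylene. No bond on the ring or at the bromine forms or breaks as drawn.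

The boron partner `C[B:2](Cl)[Cl:1]` is methylboron dichloride. B2 carries three groups: a methyl group, Cl1 and a second chlorine. The two chlorines look the same as drawn, and the label on Cl1 just marks the one that moves. The methyl group and the second chlorine stay on B2 from one side of the arrow to the other.

The product is `C[B:2](Cl)/[CH:7]=[C:3](\[Cl:1])Cc1ccc(Br)cc1`. C7-C3 is drawn triple on the left and double on the right. C7 now carries B2 and its hydrogen, and C3 carries Cl1 and the methylene. So the terminal carbon gets the boron, and the internal carbon, the one next to the methylene, gets the chlorine. As drawn, B2 and Cl1 stand on the same side of the C7-C3 double bond, with the methylene across from B2. B2 still has three groups in the product: the methyl group, the second chlorine and C7. Boron has swapped Cl1 for C7. No atom on either side of the arrow carries a formal charge.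

Next question: how far have these bonds come at the saddle point, and where does that put this step among its class?

At B3LYP-D3(BJ)/def2-SVP in the gas phase: electronic energies, counted from the complex of the two partners; a bond's progress is the share made of its change in Wiberg bond order between the path's two ends. 16.1 kcal/mol is the barrier, -14.7 kcal/mol the reaction energy. The saddle point has C7-B2 at 1.67 Å (bond order 0.71), C3-Cl1 at 2.48 Å (bond order 0.23) and B2-Cl1 at 1.98 Å (bond order 0.76). 42%: so far, on the mean, the three forming and breaking bonds have come at the saddle point; over 35 steps of the class, computed alike, the median is 41%, and the middle eight tenths run from 36% to 46%: this step lies inside that span. Of these steps the half with a reaction energy of -12.2 kcal/mol or under has its saddle points at a median of 40%, the other half at 43%: in this class the bonds have come less far at the saddle points of the more downhill steps; this step is of the more downhill half. Beside two other classes computed alike, from the most downhill on, each with its median reaction energy and the median of how far the bonds have come at its saddle points: a gas-phase four-centre addition of a single alcohol molecule across the two carbons of a ketene, 30 steps: -38.7 kcal/mol, 46%; this step's class, 35 steps: -12.2 kcal/mol, 41%; a [2+2] cycloreversion of a cyclobutanone to a ketene and an alkene, 35 steps: +22.7 kcal/mol, 52%. On a next step of this step's class allow for 5 points to either side of the class's median: eight of ten or more of its steps lie within that; less far the more downhill that next step is.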